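Look first at what is drawn. The hydrogen member is `C[NH:1][C:6](=[O:8])/[C:3](N)=[N:4]\O`, the methyl member `C[N:1](C)[C:6](=[O:8])/[C:3](N)=[N:4]\O`. In both, N1 is the amide nitrogen bonded to the carbonyl carbon C6, whose oxygen is O8. C6 is joined to C3, which carries an amino group and is doubly bonded to N4, and N4 bears a hydroxyl group. Where does the change sit? Directly on N1: one methyl group and a hydrogen in one case, two methyl groups in the other.

What has to happen? The N1-N4 bond forms, and the N1-C6 bond breaks. You can follow it in `C[NH:1][C:6](=[O:8])/[C:3](N)=[N:4]\O>>C[NH:1][N:4](O)[C:3](N)=[C:6]=[O:8]`. The varied group sits on the one atom that is part of both events. Four labelled atoms, N1, C6, C3 and N4, form the ring at the transition state, and O8 stands outside it.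

What would you say from the structures alone? The forecaster reasoned that a second methyl group should make N1 a stronger donor. It thought that this would help the attack on N4 and would steady positive character on the migrating nitrogen. The forecaster argued that two methyl groups in a compact ring should carry some penalty, which it judged to be moderate. It reasoned that the hydrogen on N1 could find a contact with the oxime oxygen in the reactant, which would stabilise that starting point. The forecaster expected the methyl member to have the lower barrier, and it expected the gap to be small.

Before any energy, the convention: the level is ωB97M-V/def2-TZVP//B3LYP-D3(BJ)/def2-SVP in the gas phase and the energies are given in electronic energy, unless something else is named; a barrier is counted from the minimum at the reactant end of the path. On the order of the two members, the blind forecast that the methyl member would have the lower barrier holds: the barrier in electronic energy above the minimum at the reactant end of the path at ωB97M-V/def2-TZVP//B3LYP-D3(BJ)/def2-SVP in the gas phase for the methyl member, 84.3 kcal/mol, is lower than that for the hydrogen member, 88.1 kcal/mol. The calculation finds that the barrier in electronic energy above the minimum at the reactant end of the path at ωB97M-V/def2-TZVP//B3LYP-D3(BJ)/def2-SVP in the gas phase of the methyl member lies 3.8 kcal/mol below that of the hydrogen member. The blind forecast of 2.0 kcal/mol for the gap by which the methyl member would lie below the other, both barriers taken in electronic energy above the minimum at the reactant end of the path at ωB97M-V/def2-TZVP//B3LYP-D3(BJ)/def2-SVP in the gas phase, came out 1.8 kcal/mol too small, which counts as a hit.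

Now the two saddle points, one at a time. How long are the bonds at N1? The optimised structure of the hydrogen member has N1-N4 at 1.90 Å and N1-C6 at 1.54 Å at the transition state of the hydrogen member. Its methyl counterpart shows N1-N4 at 1.93 Å and N1-C6 at 1.55 Å at the transition state of the methyl member. For what follows, the bond orders are of Wiberg's kind, in the IAO basis, at B3LYP-D3(BJ)/def2-SVP. Side by side, the two members are about the same in the N1-C6 distance, the mean share of their change in bond order that the two forming and breaking bonds have made and the synchronicity, all at the transition state. As for the place on the path, the transition state is central in both members.

Where does the step end? In the calculation, the reaction energy in electronic energy between the minima at the two ends of the path at ωB97M-V/def2-TZVP//B3LYP-D3(BJ)/def2-SVP in the gas phase for the hydrogen member, 58.6 kcal/mol, is lower than that for the methyl member, 60.8 kcal/mol.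

One more look, with the geometry's own method. There you find a barrier for the hydrogen member of 85.9 kcal/mol in electronic energy above the minimum at the reactant end of the path at B3LYP-D3(BJ)/def2-SVP in the gas phase. Beside it stands a barrier for the methyl member of 81.1 kcal/mol in electronic energy above the minimum at the reactant end of the path at B3LYP-D3(BJ)/def2-SVP in the gas phase.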